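Question: for the fragmentation `C[O:6]/[CH:1]=[CH:3]\[N:4]=O>>C[O:6][N:4]=O.[CH:3]#[CH:1]`, what would be forecast from the structures alone for the barrier, for the O6-N4 and C1-O6 distances and for the position of the transition state, and what does the calculation give?

The forecaster could see the drawn structures, the list of bonds that change, the method and the medium. It could see no energy, no distance and no bond order from the calculation.

The structures say this much. In the reactant `C[O:6]/[CH:1]=[CH:3]\[N:4]=O` the methoxy oxygen O6 is bonded to C1, and the nitroso nitrogen N4 is bonded to C3. C1 and C3 are joined by a double bond, and O6 and N4 stand on the same side of it. In the products, `C[O:6][N:4]=O` and `[CH:3]#[CH:1]`, O6 is bonded to N4 and the two carbons are left as a separate molecule with a triple bond. O6-N4 forms. C3-N4 breaks. C1-O6 breaks. The four reacting atoms, O6, C1, C3 and N4, make a ring of four atoms at the transition state.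

Now the forecast. The forecaster reasoned that a shift through a ring of four atoms would usually be costly, since it expected poor orbital overlap in so small a ring. It thought that a lone pair on O6 could begin the new bond to N4, and that this would ease the cost. The barrier was therefore expected to be high but still passable. The forecaster argued that the products would lie above the reactant, and that this should push the transition state toward the product side. From that position it expected C1-O6 to be stretched clearly beyond its starting length. It expected O6-N4 to be already fairly close to its final length, though still somewhat beyond it.

Now the calculation, geometry before energy. The path runs in one stage. The starting values are C1-O6 at 1.32 Å at the reactant end of the path and C3-N4 at 1.41 Å. The saddle point shows 1.89 Å for O6-N4 and 2.14 Å for C3-N4 and 2.02 Å for C1-O6 at the transition state. The new bond ends as O6-N4 at 1.42 Å at the product end of the path. The saddle point has a single imaginary frequency of 502i cm-1, and C1-O6 makes up 66% of the stretching of the three forming and breaking bonds in the imaginary mode.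

How far has each bond gone? A convention is needed: by bond order is meant the Wiberg bond order in the IAO basis, by charge the IAO charge, at B3LYP-D3(BJ)/def2-SVP. The calculation gives a bond order of 0.51 for O6-N4 at the transition state and a bond order of 2.47 for C1-C3. For the two breaking bonds, the bond order of C3-N4 at the transition state, 0.32, and that of C1-O6, 0.30, are about the same. In terms of progress, O6-N4 has made 49% of its change in bond order at the transition state, while C1-O6 has made 75% of its change in bond order. Over the whole set, on average the three forming and breaking bonds stand at 65% of their change in bond order. The charges at the migrating oxygen are -0.25 e on O6 at the reactant end of the path and -0.43 e on O6 at the transition state.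

The energies come next, and their convention is stated once: what follows is electronic energy at M06-2X/def2-TZVP on geometries from B3LYP-D3(BJ)/def2-SVP in the gas phase wherever nothing else is named, with each barrier counted from the minimum at the reactant end of the path. The calculation gives a reaction energy of 37.0 kcal/mol in electronic energy between the minima at the two ends of the path at M06-2X/def2-TZVP//B3LYP-D3(BJ)/def2-SVP in the gas phase. For the climb, the same saddle point gives a barrier in electronic energy above the minimum at the reactant end of the path in the gas phase of 78.5 kcal/mol at B3LYP-D3(BJ)/def2-SVP, 82.8 kcal/mol at ωB97M-V/def2-TZVP and 86.6 kcal/mol at M06-2X/def2-TZVP.

The verdicts follow, item by item. On the energy: the blind forecast of 40.0 kcal/mol for the barrier in electronic energy above the minimum at the reactant end of the path at M06-2X/def2-TZVP//B3LYP-D3(BJ)/def2-SVP in the gas phase came out 46.6 kcal/mol too low. On the forming bond: the blind forecast of 1.80 Å for O6-N4 at the transition state came out 0.09 Å too short, which counts as a hit. On the breaking carbon-oxygen bond: the forecast of 1.90 Å for C1-O6 came out 0.12 Å too short, which counts as a hit. On the place of the saddle point along the path: the blind forecast that the transition state would be late holds: the saddle point is late.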